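`CO[C:8]1=[C:7](c2ccccn2)[CH2:1][N:2]=[N:9][CH2:5]1>>CO[C:8]([C:7](c1ccccn1)=[CH2:1])=[CH2:5].[N:2]#[N:9]`

`CO[C:8]1=[C:7](C(F)(F)F)[CH2:1][N:2]=[N:9][CH2:5]1>>CO[C:8]([C:7](C(F)(F)F)=[CH2:1])=[CH2:5].[N:2]#[N:9]`

Taken from left to right as drawn, the one reaction is a retro-Diels-Alder loss of dinitrogen from a 3,6-dihydropyridazine to a diene and so is the other.

The one change between the two structures is the group on C7: a 2-pyridyl group in the 2-pyridyl member, a trifluoromethyl group in the trifluoromethyl member. On the left-hand side of each reaction stands a single molecule with a six-membered ring. Going round that ring, the atoms are C1, N2, N9, C5, C8 and C7, with a double bond between N2 and N9 and another between C7 and C8. On the right-hand side stand two molecules: dinitrogen and an open-chain diene, with C1 and C5 as its end carbons and C7 and C8 as its inner ones. The same bonds change in both members. C1-N2 breaks and C5-N9 breaks, and the ring is gone. C1-C7 rises to a double bond, C8-C5 rises to a double bond, N9-N2 rises to a triple bond, and C7-C8 drops to a single bond. On both sides the changed group sits on C7, an atom whose bonds to C1 and C8 change. Of the two broken bonds, C1-N2 starts at a neighbour of C7, and C5-N9 starts at a neighbour of C8.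

The four numbers rest on the structures optimised in the gas phase; the level B3LYP-D3(BJ)/def2-SVP and electronic energy are common to the four reaction energies; either member's reaction energy is a difference between the separate, relaxed molecules of the two sides: right-hand side less left-hand side; two reaction energies within 1.0 kcal/mol of each other are too close to call; otherwise the more negative one is named as the lower.

In the gas phase the reaction energy of the 2-pyridyl member is -30.1 kcal/mol and that of the trifluoromethyl member -33.7 kcal/mol; the trifluoromethyl member's reaction energy is the lower of the two, by 3.6 kcal/mol.

In a conductor-like polarizable continuum model of acetonitrile, -26.6 kcal/mol is computed as the reaction energy of the 2-pyridyl member, -30.5 kcal/mol as that of the trifluoromethyl member: a difference of 3.9 kcal/mol, and the trifluoromethyl member lies lower.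

The difference, the trifluoromethyl member's reaction energy less the 2-pyridyl member's, is itself a reaction energy: that of a formal exchange, the trifluoromethyl member's reaction run forwards and the 2-pyridyl member's run backwards.

Putting the conductor-like model of acetonitrile in place of the gas phase shifts the 2-pyridyl member's reaction energy by +3.5 kcal/mol and the trifluoromethyl member's by +3.2 kcal/mol; the difference was -3.6 kcal/mol and becomes -3.9 kcal/mol: a change of 0.3 kcal/mol.

In this class, where 315 pairs of 253 reactions are counted, the median shift of a reaction energy is 3.2 kcal/mol in size, the median change of a difference 0.4 kcal/mol; eight in ten differences change by 0.8 kcal/mol or less; for the 240 pairs that can be ranked in the gas phase, the ranking in the conductor-like model of acetonitrile is the same in 221, reversed in 1 and too close to call in 18; this pair was itself counted.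

Given a further pair from this class, the difference in the conductor-like model of acetonitrile can be put equal to the one in the gas phase, a rule that is off by 0.8 kcal/mol or less eight times out of ten; the ranking is kept in 221 of 240 ranked pairs; one reaction energy alone shifts by 3.2 kcal/mol in the median, at least double the 0.4 kcal/mol of a difference; the counts compare one setting with the other and give no verdict on the continuum model.

For this pair the rule is off by 0.3 kcal/mol, a miss within the 0.8 kcal/mol that covers eight pairs in ten; the trifluoromethyl member stays the lower member, in the gas phase and in the conductor-like model of acetonitrile.

How often such an estimate holds was counted on some computed cases of the class; for further cases it may hold less often.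

B3LYP-D3(BJ)/def2-SVP puts the gas-phase reaction energies too high: on the same geometries ωB97M-V/def2-TZVP gives -38.1 kcal/mol for the 2-pyridyl member and -40.5 kcal/mol for the trifluoromethyl member.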